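`O=C[C:2]1=[CH:1][C@H:6](c2ccccc2)[N:5]=[N:4][CH2:7]1>>O=C[C:2](/[CH:1]=[CH:6]/c1ccccc1)=[CH2:7].[N:5]#[N:4]`

`FC(F)[C:2]1=[CH:1][C@@H:6](c2ccccc2)[N:5]=[N:4][CH2:7]1>>FC(F)[C:2](/[CH:1]=[CH:6]/c1ccccc1)=[CH2:7].[N:5]#[N:4]`

The two reactions drawn here belong to one class: read from left to right, each is a retro-Diels-Alder loss of dinitrogen from a 3,6-dihydropyridazine to a diene.

Common to the formyl member and the difluoromethyl member is the kind of ring from which each starts. Each reactant is a six-membered ring of four carbon atoms and two adjacent nitrogen atoms. The ring runs through C1, C2, C7, N4, N5 and C6, with double bonds drawn at C1-C2 and N4-N5. C7 is a methylene carbon, C1 carries one hydrogen, and C6 carries one hydrogen and a phenyl group. Two bonds break in both reactions, C6-N5 and C7-N4, and no bond forms between atoms that were unbonded. In the drawing, C6-C1 rises to a double bond, C2-C7 rises to a double bond, C1-C2 drops to a single bond, and N4-N5 becomes a triple bond. The one group that is changed is the substituent on C2: a formyl group in the formyl member, a difluoromethyl group in the difluoromethyl member. C2 neither gains nor loses a bond to another atom, but it is an atom of the ring, bonded to C7, which loses C7-N4, and to C1, which is bonded to C6. The products are dinitrogen, made of N4 and N5, and an open-chain diene. In that diene C7 is the methylene end, C2 retains its substituent, and the phenyl group stands on C6, drawn trans to C2 across C6-C1.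

Both members' barriers are counted from the reactant at its lowest located minimum; gaps of 1.0 kcal/mol or less are left uncalled; no structure is optimised anew for the other kind of energy: geometries and harmonic frequencies are those of B3LYP-D3(BJ)/def2-SVP; the level B3LYP-D3(BJ)/def2-SVP and the gas phase hold for every barrier here; a free energy here means 298.15 K and an ideal gas at 1 atm for every molecule.

The formyl member's barrier stands at 4.4 kcal/mol and the difluoromethyl member's at 6.1 kcal/mol in electronic energy: the formyl member has the lower one, by 1.7 kcal/mol.

The formyl member comes to a barrier of 3.0 kcal/mol in free energy, the difluoromethyl member to one of 4.7 kcal/mol: the formyl member has the lower one, by 1.7 kcal/mol.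

From electronic energy to free energy the formyl member's barrier moves by -1.4 kcal/mol and the difluoromethyl member's by -1.4 kcal/mol; the gap, the difluoromethyl member's barrier less the formyl member's, stays at +1.7 kcal/mol: no move, to the tenth.

With 315 pairs of 253 reactions of this class counted, the median size of a barrier's move is 1.8 kcal/mol, that of a gap's move 0.4 kcal/mol; 0.7 kcal/mol or less holds for eight of ten gaps; among the 144 pairs with a called gap in electronic energy the order is the same in free energy for 120, the other way round for none and too close to call for 24; this pair is among those counted.

As for a further pair of this class, the gap in free energy is estimated as the gap in electronic energy, plus or minus 0.7 kcal/mol in eight cases of ten; against a gap's 0.4 kcal/mol, a barrier's own median move is 1.8 kcal/mol: twice as much or more; none of these numbers says how accurate the harmonic treatment is.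

This pair's gap moves by 0.0 kcal/mol, within the 0.7 kcal/mol that eight of ten keep; the pair's order holds: the formyl member has the lower barrier in electronic energy and in free energy.

How often such an estimate holds was counted on some computed cases of the class; for further cases it may hold less often.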